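Consider the ring opening `C[C:3]1(C)[N:7]2[C:1]1(O)[C:5]2(C)N>>C[C:3](C)=[C:1](O)/[N:7]=[C:5](\C)N`, in which a bicyclic reactant gives a single open-chain product. How high is the barrier, and what are the C1-C5 and C3-N7 distances at the saddle point? The convention wanted is this: barriers are counted from the reactant as the data set optimised it on its own; unless something else is named they are given in electronic energy, in the gas phase, at B3LYP-D3/TZVP. The RGD1 data set gives the energies, at B3LYP-D3/TZVP; ours, on the set's geometries, are the bond orders and charges, at B3LYP-D3(BJ)/def2-SVP; the set assigned the saddle point to this reaction with a trained classifier, and it reports no path followed from it at a DFT level. The data set lists this step in the opposite direction: the side told here as the reactant is the one that it lists as the product, and the barrier told here is counted from the data set's own energies of the saddle point and of that side.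

The solution begins with the drawn structures. In the reactant `C[C:3]1(C)[N:7]2[C:1]1(O)[C:5]2(C)N`, the nitrogen N7 is bonded to three carbons: C3, which carries two methyl groups; C1, which carries the hydroxyl group; and C5, which carries a methyl and an amino group. C1 is in turn bonded to both C3 and C5. Two three-membered rings therefore share the bond between C1 and N7, one ring made of C1, C3 and N7 and the other of C1, C5 and N7. In the product `C[C:3](C)=[C:1](O)/[N:7]=[C:5](\C)N` neither ring remains. The bond between C1 and N7 is kept, and the chain runs from C3 through C1 and N7 to C5.

Setting the two drawings side by side identifies the changes. C1-C5 breaks, and C3-N7 breaks. C1-C3 rises to a double bond, and C5-N7 rises to a double bond. The four reacting atoms make up a ring of four, in which breaking bonds alternate with bonds that gain order. The drawings leave several questions open. Do the two ring bonds share the change evenly at the saddle point, or is one of them further along? Where does the saddle point stand between the two sides? And how high is it?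

For the bond analysis, bond orders are Wiberg bond orders in the IAO basis and charges are IAO charges, at B3LYP-D3(BJ)/def2-SVP on the data set's geometries. On the two breaking bonds the calculation gives a clear distinction: the bond order of C1-C5 at the transition state, 0.77, is larger than that of C3-N7, 0.41. Expressed as shares of each bond's own change, C1-C5 has made 18% of its change in bond order at the transition state, and C3-N7 has made 55% of its change in bond order. The comparison within this one picture is that at the transition state, C3-N7 is further along than C1-C5. The two bonds that gain order show, according to the calculation, a C1-C3 bond order of 1.22 at the transition state and a C5-N7 bond order of 1.12.

How are these bond orders reflected in the distances that the problem asks for? The calculated geometry has lengths of 1.56 Å for C1-C5 and 2.24 Å for C3-N7.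

On the position of the saddle point, the two breaking bonds have made 36% of their change in bond order on average, and the transition state is early.

What remains is the energy. For the opening of the bicycle the calculation gives a 23.3 kcal/mol barrier in electronic energy at B3LYP-D3/TZVP in the gas phase (above the reactant as the data set optimised it on its own). The balance between the two sides is a reaction energy in electronic energy at B3LYP-D3/TZVP in the gas phase (between the molecules of the two sides, each as the data set optimised it on its own) that comes to -50.7 kcal/mol. For the way back, the closure of both rings from the open chain, the calculation gives a reverse barrier in electronic energy at B3LYP-D3/TZVP in the gas phase (above the product as the data set optimised it on its own) that comes to 74.0 kcal/mol. What is shown is one saddle point and two minima; how that saddle point was assigned to this reaction has been said above, and nothing beyond that is claimed.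

Answer: a barrier of 23.3 kcal/mol in electronic energy at B3LYP-D3/TZVP in the gas phase (above the reactant as the data set optimised it on its own); C1-C5 at 1.56 Å and C3-N7 at 2.24 Å at the transition state.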